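`O=C[C@@:2]1(C(F)(F)F)[CH2:3][C:9](=O)[O:1]1`

Notes on this step, from the structures. C2 carries a trifluoromethyl group and a formyl group, and it is bonded to O1 and to the methylene C3. C9 is the carbonyl carbon, bonded to C3 and O1. Reading round the ring: C2, C3, C9, O1. The whole step: `O=C[C@@:2]1(C(F)(F)F)[CH2:3][C:9](=O)[O:1]1>>O=C[C:2](C(F)(F)F)=[CH2:3].O=[C:9]=[O:1]`. As drawn, from left to right, this step is a loss of carbon dioxide from a beta-lactone ([2+2] cycloreversion to an alkene).

Two bonds break, C3-C9 and C2-O1. C3-C2 rises to a double bond, and O1-C9 rises to a double bond in the carbon dioxide. The trifluoromethyl and formyl groups stay on C2.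

The saddle point and the minima on both sides were optimised at B3LYP-D3(BJ)/def2-SVP in the gas phase, and every other level is a single point on those geometries. How high is the barrier there? What do the other levels give for this same saddle point? How far does each of them stand from the starting value?

Now the energies. Unless something else is named, an energy here is an electronic energy at B3LYP-D3(BJ)/def2-SVP in the gas phase, and a barrier is counted from the reactant at its lowest located minimum. Opening the ring means crossing a 40.7 kcal/mol barrier in electronic energy above the reactant at its lowest located minimum at B3LYP-D3(BJ)/def2-SVP in the gas phase.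

Now the other levels, on those same geometries. The first single point leaves out the dispersion term and gives a 41.3 kcal/mol barrier in electronic energy above the reactant at its lowest located minimum at B3LYP/def2-SVP//B3LYP-D3(BJ)/def2-SVP in the gas phase. The next one changes the basis set and comes to a 38.9 kcal/mol barrier in electronic energy above the reactant at its lowest located minimum at B3LYP-D3(BJ)/def2-TZVP//B3LYP-D3(BJ)/def2-SVP in the gas phase. A different functional brings a 45.8 kcal/mol barrier in electronic energy above the reactant at its lowest located minimum at PBE0-D3(BJ)/def2-SVP//B3LYP-D3(BJ)/def2-SVP in the gas phase. Then comes a 48.7 kcal/mol barrier in electronic energy above the reactant at its lowest located minimum at ωB97X-D/def2-SVP//B3LYP-D3(BJ)/def2-SVP in the gas phase. The last single point, with a new functional and a new basis set, stands at a 48.5 kcal/mol barrier in electronic energy above the reactant at its lowest located minimum at M06-2X/6-311+G(d,p)//B3LYP-D3(BJ)/def2-SVP in the gas phase.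

What about the two ends of the step, in the same order of levels? The starting value is a -15.1 kcal/mol reaction energy in electronic energy between the separate, relaxed molecules of the two sides at B3LYP-D3(BJ)/def2-SVP in the gas phase. Beside it stand a -18.8 kcal/mol reaction energy in electronic energy between the separate, relaxed molecules of the two sides at B3LYP/def2-SVP//B3LYP-D3(BJ)/def2-SVP in the gas phase and a -21.2 kcal/mol reaction energy in electronic energy between the separate, relaxed molecules of the two sides at B3LYP-D3(BJ)/def2-TZVP//B3LYP-D3(BJ)/def2-SVP in the gas phase. The remaining three levels give a -8.2 kcal/mol reaction energy in electronic energy between the separate, relaxed molecules of the two sides at PBE0-D3(BJ)/def2-SVP//B3LYP-D3(BJ)/def2-SVP in the gas phase, a -11.0 kcal/mol reaction energy in electronic energy between the separate, relaxed molecules of the two sides at ωB97X-D/def2-SVP//B3LYP-D3(BJ)/def2-SVP in the gas phase and a -15.1 kcal/mol reaction energy in electronic energy between the separate, relaxed molecules of the two sides at M06-2X/6-311+G(d,p)//B3LYP-D3(BJ)/def2-SVP in the gas phase.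

Back to the barrier, and the distance of each single point from the level of the optimisation. The first single point is the one for the dispersion term: at B3LYP-D3(BJ)/def2-SVP, in electronic energy, the D3(BJ) dispersion term moves the barrier, counted from the reactant at its lowest located minimum, by 0.7 kcal/mol, which counts as about the same. For the basis set, going from B3LYP-D3(BJ)/def2-SVP to B3LYP-D3(BJ)/def2-TZVP//B3LYP-D3(BJ)/def2-SVP, in electronic energy in the gas phase, lowers the barrier, counted from the reactant at its lowest located minimum, by 1.8 kcal/mol. For the next single point, going from B3LYP-D3(BJ)/def2-SVP to PBE0-D3(BJ)/def2-SVP//B3LYP-D3(BJ)/def2-SVP, in electronic energy in the gas phase, raises the barrier, counted from the reactant at its lowest located minimum, by 5.1 kcal/mol. Then, going from B3LYP-D3(BJ)/def2-SVP to ωB97X-D/def2-SVP//B3LYP-D3(BJ)/def2-SVP, in electronic energy in the gas phase, raises the barrier, counted from the reactant at its lowest located minimum, by 8.0 kcal/mol. And for the last one, going from B3LYP-D3(BJ)/def2-SVP to M06-2X/6-311+G(d,p)//B3LYP-D3(BJ)/def2-SVP, in electronic energy in the gas phase, raises the barrier, counted from the reactant at its lowest located minimum, by 7.9 kcal/mol.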